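Which atoms join when this alpha-oxoketene meets cyclobutanone, and what does each molecule look like on either side of the step?

Start with the drawing, `Clc1ccc([C:2]([CH:1]=[C:4]=[O:8])=[O:6])cc1.C1C[C:9](=[O:10])C1>>Clc1ccc([C:2]2=[CH:1][C:4](=[O:8])[O:10][C:9]3(CCC3)[O:6]2)cc1`, and with the groups that sit at its reacting atoms. As drawn, from left to right, this step is a [4+2] cycloaddition of an alpha-oxoketene with a carbonyl compound to a 1,3-dioxin-4-one.

On the left, `[O:8]=[C:4]=[CH:1][C:2](=[O:6])c1ccc(Cl)cc1` carries a para-chlorophenyl group on C2, a ketone carbon whose oxygen is O6. C2 is also joined to C1, a carbon bearing one hydrogen. C1 is doubly bonded to C4, and C4 is doubly bonded to O8, which makes up the ketene unit. The partner, `[O:10]=[C:9]1CCC1`, is a four-membered ring of carbons, one of which carries the carbonyl oxygen. That carbonyl carbon is C9, its oxygen is O10, and a methylene group stands on each side of C9.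

On the right stands one molecule, `[O:8]=[C:4]1[CH:1]=[C:2](c2ccc(Cl)cc2)[O:6][C:9]2(CCC2)[O:10]1`. Two bonds form: O6-C9 and C4-O10. No link between two atoms is gone; what the drawing loses are double bonds. O6-C2 drops to a single bond, C1-C4 drops to a single bond, and C9-O10 drops to a single bond, while C2-C1 rises to a double bond. The new ring has six members, two of them oxygens. Starting at C2, it runs through C1, C4, O10, C9 and O6. C9 now bears two oxygens and is the atom shared by the new ring and the carbocycle, a spiro centre. C4 is now a carbonyl carbon bonded to O10, and C2 is a vinylic carbon holding the para-chlorophenyl group and O6.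

The geometries come from B3LYP-D3(BJ)/def2-SVP and stay the same at both levels; electronic energies in the gas phase are used throughout; by reaction energy is meant the difference between the separate, relaxed molecules of the two sides. This step's reaction energy reads -30.7 kcal/mol at B3LYP-D3(BJ)/def2-SVP and -23.2 kcal/mol at B3LYP-D3(BJ)/def2-TZVP: a shift of +7.5 kcal/mol. For this class (473 counted steps), the shift has a median of +7.6 kcal/mol, eight of ten from +6.4 kcal/mol to +9.2 kcal/mol; this step is among those counted and lies inside that span. Given a further step of the class, the reaction energy at B3LYP-D3(BJ)/def2-TZVP is estimated as the one at B3LYP-D3(BJ)/def2-SVP plus 7.6 kcal/mol, with a margin of 1.6 kcal/mol, that span's farthest reach from its median; such a margin covers the move from one level to the other and says nothing of the error left at the second. Applied to this step, the rule turns -30.7 kcal/mol into -23.1 kcal/mol (plus 7.6 kcal/mol); at B3LYP-D3(BJ)/def2-TZVP the calculation gives -23.2 kcal/mol; the difference, 0.1 kcal/mol, is inside the margin. With the geometries unchanged, a better level, ωB97M-V/def2-TZVP, gives this step a reaction energy of -29.3 kcal/mol.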